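Two bonds have to be made and one broken in `CO/[CH:4]=[CH:8]/[CH2:3][B:5](OC)OC.FC[CH:1]=[O:6]>>CO[C@H:4]([CH:8]=[CH2:3])[C@H:1](CF)[O:6][B:5](OC)OC`: C4-C1 and B5-O6 form, and C3-B5 breaks. The step drawn here, read from left to right, is an allylboration of an aldehyde. The left-hand molecule is a three-carbon chain on boron: C3 is a methylene end bonded to B5, C8 is the middle carbon, and C4 carries a methoxy group and one hydrogen. The C4-C8 double bond is drawn trans, with the methoxy group and C3 on opposite sides. B5 carries two methoxy groups besides C3. The other molecule is fluoroacetaldehyde: C1 is the carbonyl carbon, double-bonded to O6, and it carries one hydrogen and a fluoromethyl group. The new carbon-carbon bond joins C4, the end of the chain away from boron, to C1. C4-C8 drops to a single bond, C8-C3 rises to a double bond, and O6-C1 drops to a single bond. At the saddle point the six reacting atoms C4, C8, C3, B5, O6 and C1 form a ring, and that ring is a boat. In the product, C4 bears a vinyl group and C1, while O6 on C1 is bonded to B5; C4 and C1 are both drawn as stereocentres. Measured from the separated molecules, the two barriers share one level, B3LYP-D3(BJ)/def2-SVP, which also gave geometries and harmonic frequencies; each gas counts as ideal, 1 atm, 298.15 K; in this class two molecules meet at the saddle point. To the electronic barrier are added the changes in zero-point energy and thermal enthalpy and the entropy term, which is minus the temperature times the change in entropy. This step's barrier goes from 4.6 kcal/mol in electronic energy to 20.9 kcal/mol in free energy: by +16.3 kcal/mol. Two molecules become one unit at the saddle point, so free motion turns into vibration: the entropy term alone comes to +15.9 kcal/mol. 56 steps counted for the class: a median correction of +17.2 kcal/mol, four in five between +16.3 kcal/mol and +18.2 kcal/mol; this step's correction lies at the lower end of that range. For a further step of the class: its electronic barrier plus 17.2 kcal/mol, margin 1.0 kcal/mol: enough in at least four of five counted steps. 4.6 kcal/mol plus 17.2 kcal/mol makes 21.8 kcal/mol; computed: 20.9 kcal/mol; the gap, 0.9 kcal/mol, lies inside the margin. With the geometries unchanged, a better level, ωB97M-V/def2-TZVP, gives this step an electronic barrier of 14.1 kcal/mol.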